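`c1ccc([N+:7](=[CH2:1])[O-:9])cc1.O=C[CH:4]=[CH2:3]>>O=C[C@@H:4]1[O:9][N:7](c2ccccc2)[CH2:1][CH2:3]1`

`c1ccc([N+:7](=[CH2:1])[O-:9])cc1.CO[CH:4]=[CH2:3]>>CO[C@H:4]1[O:9][N:7](c2ccccc2)[CH2:1][CH2:3]1`

The two reactions shown share their class: either one, taken from left to right as drawn, is a 1,3-dipolar cycloaddition of a nitrone to an alkene.

The single change between the two structures is the group on C4: a formyl group in the formyl member, a methoxy group in the methoxy member. On the left-hand side of each reaction stand two separate molecules. One is the nitrone, with a phenyl group on N7, a methylene end at C1 double-bonded to N7, a formal plus charge on N7 and a formal minus charge on O9. The other is the alkene, with its double bond between C3 and C4. On the right-hand side of each reaction stands one molecule without formal charges, holding a ring of five atoms: O9, N7, C1, C3 and C4. C1-C3 forms, and O9-C4 forms. C1-N7 drops to a single bond, and C3-C4 drops to a single bond. Of the bonds drawn on the left, none is lost outright. The changed group sits directly on C4 on both sides: on an alkene carbon on the left, on a ring carbon bonded to O9 on the right. The formyl group is attached to C4 through its carbon, the methoxy group through its oxygen.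

The structures of reactants and products were optimised once, at B3LYP-D3(BJ)/def2-SVP, and both levels use them; the reaction energies compared are electronic ones, for the gas phase; either member's reaction energy is a difference between the separate, relaxed molecules of the two sides: right-hand side less left-hand side; lower means further towards the negative; at 1.0 kcal/mol or less apart, two reaction energies are too close to call. The reaction energies at B3LYP-D3(BJ)/def2-SVP are -34.4 kcal/mol (the formyl member) and -41.1 kcal/mol (the methoxy member); the two differ by 6.7 kcal/mol, with the methoxy member the lower. At B3LYP-D3(BJ)/def2-TZVP the reaction energy of the formyl member is -26.6 kcal/mol and that of the methoxy member -33.1 kcal/mol; the methoxy member's reaction energy is the lower of the two, by 6.5 kcal/mol. The difference, the methoxy member's reaction energy less the formyl member's, is itself a reaction energy: that of a formal exchange, the methoxy member's reaction run forwards and the formyl member's run backwards. The shifts from B3LYP-D3(BJ)/def2-SVP to B3LYP-D3(BJ)/def2-TZVP are +7.8 kcal/mol (the formyl member) and +8.0 kcal/mol (the methoxy member): the difference goes from -6.7 kcal/mol to -6.5 kcal/mol, a change of 0.2 kcal/mol. For this class the count runs over 286 pairs, which draw on 353 reactions: a pair's difference changes by a median of 0.6 kcal/mol, against 7.1 kcal/mol for a reaction energy alone, both as sizes; in eight pairs out of ten the change is 1.1 kcal/mol or less; ranking is possible at B3LYP-D3(BJ)/def2-SVP for 195 pairs: at B3LYP-D3(BJ)/def2-TZVP the ranking comes out the same in 176, opposite in none, too close to call in 19; that count includes this pair. Looking ahead to the next pair of this class, no correction is applied: the difference at B3LYP-D3(BJ)/def2-SVP is taken over at B3LYP-D3(BJ)/def2-TZVP, and eight times out of ten that misses by 1.1 kcal/mol or less; in 176 of the 195 ranked pairs the lower member stays the same; one reaction energy alone shifts by 7.1 kcal/mol in the median, at least double the 0.6 kcal/mol of a difference; the 1.1 kcal/mol reflects how the differences scatter, not how accurate either level is. For this pair the rule is off by 0.2 kcal/mol, a miss within the 1.1 kcal/mol that covers eight pairs in ten; the ranking is the same both times: the methoxy member lies lower at B3LYP-D3(BJ)/def2-SVP and at B3LYP-D3(BJ)/def2-TZVP.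

How often such an estimate holds was counted on some computed cases of the class; for further cases it may hold less often.

The reaction energies are better taken from ωB97M-V/def2-TZVP, which on the same geometries gives -37.3 kcal/mol for the formyl member and -43.4 kcal/mol for the methoxy member.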